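In `COC(=O)[C:5](C#N)=[N+:4]=[N-:1]` the carbon C5 carries two groups, a methyl ester group and a cyano group, and it is joined to the chain of N4 and N1, with a positive formal charge on N4 and a negative one on the end atom N1. In `C[C:9]#[C:3]C=O` a triple bond joins C9 and C3. C9 carries a methyl group and C3 carries an aldehyde group.

The drawn product `COC(=O)[C@@:5]1(C#N)[N:4]=[N:1][C:9](C)=[C:3]1C=O` tells which atoms meet. C5 bonds to C3, the carbon with the aldehyde group, and N1 bonds to C9, the carbon with the methyl group. The drawn product holds a five-membered ring. Its atoms are C5, N4, N1, C9 and C3, and both formal charges are gone. C5 now has four different neighbours: the ester group, the cyano group, N4 and C3. The step drawn here, read from left to right, is a 1,3-dipolar cycloaddition of a diazo compound to an alkyne.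

Two bonds form, C5-C3 and N1-C9. C5-N4 drops to a single bond, and C3-C9 is drawn as a triple bond on the left and as a double bond on the right. Several things stay open. How many stages does the path have? Where does the transition state lie, how high is it, and how long are the two new bonds there? What energy does the whole step come to?

Two conventions come in here. The level is B3LYP-D3(BJ)/def2-SVP in the gas phase and the energies are given in electronic energy, unless something else is named; a barrier is counted from the complex of the two partners. Charges are IAO charges and bond orders are Wiberg bond orders in the IAO basis.

How many stages, then, lie between the diazo compound and the ring? The path has a single stage.

Where on this path does the transition state lie? The measure is the stretch in which the bonds change, with C5-C3 and N1-C9 as the two contacts that close the ring. The transition state comes at 36% of the stretch of the path in which the bonds change. Judged by how far the bond changes have come, the transition state is early.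

What is there to look at in the molecule at that point? The eye goes to the gap between C5 and C3 and to the gap between N1 and C9, on the two sides of the forming ring. 36% into the stretch of the path in which the bonds change, the electronic energy at B3LYP-D3(BJ)/def2-SVP in the gas phase stands at 24.2 kcal/mol above the complex of the two partners; C5-C3 is 2.23 Å long (bond order 0.30), N1-C9 is 2.17 Å long (0.31).

How high is the climb to this saddle point? In the calculation it comes out as a 24.2 kcal/mol barrier in electronic energy above the complex of the two partners at B3LYP-D3(BJ)/def2-SVP in the gas phase, and beside it stands a 27.0 kcal/mol barrier in electronic energy above the complex of the two partners at ωB97M-V/def2-TZVP//B3LYP-D3(BJ)/def2-SVP in the gas phase.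

Where along the stretch is each new bond half changed? C5-C3 is half changed at 51% of the stretch of the path in which the bonds change. N1-C9 is half changed at 53% of that stretch.

What do the same two contacts look like at the close of the stretch, with the ring of C5, N4, N1, C9 and C3 in view? 99% into the stretch of the path in which the bonds change, the electronic energy at B3LYP-D3(BJ)/def2-SVP in the gas phase stands at 21.5 kcal/mol below the complex of the two partners; C5-C3 is 1.59 Å long (bond order 0.93), N1-C9 is 1.52 Å long (0.99). At 99% of that stretch the path is not yet at its end: the energy there lies 10.4 kcal/mol above the minimum at the product end of the path. The step has a reaction energy in electronic energy between the minima at the two ends of the path at B3LYP-D3(BJ)/def2-SVP in the gas phase that comes to -31.9 kcal/mol.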